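The first reactant, `C[NH:5]C[CH:2]=[O:1]`, carries a secondary amine nitrogen N5 that bears a methyl group, the hydrogen H5 and a methylene group; that methylene links N5 to the aldehyde carbon C2, which is doubly bonded to O1. The second reactant, `C[CH:4]=O`, is an aldehyde whose carbonyl carbon C4 bears a methyl group and the hydrogen H4. In the product `C[C:4](=O)[N:5](C)C[CH2:2][OH:1]` the carbon C4 keeps its own carbonyl oxygen and is joined to N5, while C2 has taken up H4 and O1 has taken up H5. Written with labels, the step is `C[NH:5]C[CH:2]=[O:1].C[CH:4]=O>>C[C:4](=O)[N:5](C)C[CH2:2][OH:1]`. Three bonds form: N5-C4 is a new bond, C2-H4 is a new bond, and O1-H5 is a new bond. Two bonds break: C4-H4 is lost and N5-H5 is lost. The bond C2-O1 drops to a single bond. The reacting atoms form a ring of six atoms at the transition state.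

From the structures alone, a forecaster expected the bonds to change at very different times. The forecaster reasoned that nitrogen attack on C4 would come at the start of the motion. It reasoned that the growing positive charge on N5 should make H5 acidic, so that the proton would be moving to O1 well before H4 left C4. The forecaster pictured the loss of H4 from C4 as the last and most costly event, and it therefore expected a late transition state. Because addition and proton shift would precede the hydride shift within one barrier, the forecaster thought of the path as having two stages. With a hydride passing between two carbonyl carbons and nothing to steady the separated charge, the barrier was expected to be high.

Two conventions are needed for what comes next. For the energies, barriers are counted from the complex of the two partners; unless something else is named they are given in electronic energy, in the gas phase, at B3LYP-D3(BJ)/def2-SVP. For the bonds, by bond order is meant the Wiberg bond order in the IAO basis, by charge the IAO charge.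

What is there to look at near the reactant end? The nitrogen-carbon contact and the two hydrogens are the places to watch: 24% into the stretch of the path in which the bonds change, the electronic energy at B3LYP-D3(BJ)/def2-SVP in the gas phase stands at 26.6 kcal/mol above the complex of the two partners; C2-H4 is 1.83 Å long (bond order 0.10), N5-C4 is 1.79 Å long (0.49), O1-H5 is 2.04 Å long (0.04), C4-H4 is 1.16 Å long (0.78), N5-H5 is 1.03 Å long (0.83). The next question is where the top of the path lies, and the transition state comes at 42% of the stretch of the path in which the bonds change. On that position, the blind forecast that the transition state would be late does not hold: judged by how far the bond changes have come, the transition state is central. The hydride can then be compared with the proton. Along the path C4-H4 and C2-H4 change together, and along the path N5-H5 and O1-H5 change together. As to the sequence of the two transfers, the blind forecast that O1-H5 would change before C4-H4 along the path does not hold: along the path O1-H5 lags behind C4-H4. The forecast that the path would run in two stages does not hold: along the path the bonds change in one stage.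

How high is the top? The path passes over a 40.4 kcal/mol barrier in electronic energy above the complex of the two partners at B3LYP-D3(BJ)/def2-SVP in the gas phase. A single-point energy on the same geometry yields a 43.4 kcal/mol barrier in electronic energy above the complex of the two partners at ωB97M-V/def2-TZVP//B3LYP-D3(BJ)/def2-SVP in the gas phase. Concerning the height, the blind forecast of 45.0 kcal/mol for the barrier in electronic energy above the complex of the two partners at B3LYP-D3(BJ)/def2-SVP in the gas phase was 4.6 kcal/mol too high.

What remains is the product end, where the amide nitrogen-carbon bond and the alcohol group can be inspected: 99% into the stretch of the path in which the bonds change, the electronic energy at B3LYP-D3(BJ)/def2-SVP in the gas phase stands at 9.9 kcal/mol below the complex of the two partners; C2-H4 is 1.11 Å long (bond order 0.93), N5-C4 is 1.44 Å long (0.99), O1-H5 is 0.97 Å long (0.83), C4-H4 is 2.71 Å long (0.00), N5-H5 is 2.23 Å long (0.03).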